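`Brc1ccc([S@:7]([S:2][CH3:1])=[O:4])cc1>>[CH2:1]=[S:2].Brc1ccc([S:7][OH:4])cc1`

`COC(OC)[S@@:7](=[O:4])[S:2][CH3:1]>>COC(OC)[S:7][OH:4].[S:2]=[CH2:1]`

As drawn, from left to right, either reaction is a syn elimination of a thiosulfinate over five centres, giving a thiocarbonyl compound and a sulfenic acid.

The single change between the two structures is the group on S7. In the 4-bromophenyl member, S7 is bonded to a carbon of a benzene ring, and the bromine stands para to that carbon. In the dimethoxymethyl member, S7 is bonded to a carbon that bears one hydrogen and two methoxy groups. The rest of each reactant is common to both: S7 carries O4 and is bonded to S2, and S2 carries the methyl carbon C1, one of whose hydrogens is H1. The bond changes are the same in both reactions. H1 passes from C1 to O4, so the H1-O4 bond forms and the H1-C1 bond breaks. The S2-S7 bond also breaks, C1-S2 rises to a double bond, and S7-O4 drops to a single bond. The varied group sits directly on S7, an atom whose bond to S2 breaks, and none of its own bonds is among those that change. C1 and S2 separate as the thiocarbonyl product, a methylene carbon double-bonded to sulfur, identical for both members. The other product is the sulfenic acid, in which S7 keeps its group and O4 now carries the former H1.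

The kind of energy and the level stay the same throughout: electronic energy, at B3LYP-D3(BJ)/def2-SVP; two barriers that lie 1.0 kcal/mol or less apart count as too close to call; no structure is optimised anew in the solvent model: the geometries are the gas-phase ones; the zero of both barriers is the reactant at its lowest located minimum. The barriers in the gas phase are 18.3 kcal/mol for the 4-bromophenyl member and 17.1 kcal/mol for the dimethoxymethyl member, a gap of 1.2 kcal/mol with the dimethoxymethyl member as the lower. The 4-bromophenyl member comes to a barrier of 18.7 kcal/mol in a conductor-like polarizable continuum model of toluene, the dimethoxymethyl member to one of 17.9 kcal/mol; at 0.8 kcal/mol apart the two are too close to call. With the change of medium the 4-bromophenyl member's barrier moves by +0.4 kcal/mol and the dimethoxymethyl member's by +0.8 kcal/mol; the gap, the dimethoxymethyl member's barrier less the 4-bromophenyl member's, goes from -1.2 kcal/mol to -0.8 kcal/mol: a move of 0.4 kcal/mol. Over 79 counted pairs, made of 61 reactions of this class, a single barrier moves by a median of 0.5 kcal/mol, the gap of a pair by a median of 0.2 kcal/mol, signs left aside; eight of ten gaps stay within 0.4 kcal/mol; of the 40 pairs whose gap is called in the gas phase, the order in the conductor-like model of toluene is the same in 36, the reverse in none and too close to call in 4; this pair is one of those counted. As for a further pair of this class, carry the gap over from the gas phase to the conductor-like model of toluene unchanged and allow 0.4 kcal/mol, which covers eight cases of ten; a barrier by itself moves by 0.5 kcal/mol in the median, at least twice as far as a gap (0.2 kcal/mol); the 0.4 kcal/mol comes from the spread of the gaps' moves and says nothing of the error of the continuum model. This pair's own move of the gap, 0.4 kcal/mol, lies within the 0.4 kcal/mol that covers eight cases of ten; and the order that is called in the gas phase cannot be called in the conductor-like model of toluene.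

How often such an estimate holds was counted on some computed cases of the class; for further cases it may hold less often.

Oxidised sulfur needs a larger basis than def2-SVP. Outside that comparison, on the same geometries, the more reliable ωB97M-V/def2-TZVP gives gas-phase barriers of 29.9 kcal/mol for the 4-bromophenyl member and 28.3 kcal/mol for the dimethoxymethyl member.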